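`COCc1cn[c:6]([N:9]=[N+:8]=[N-:3])[n:5]c1`

The reactant is a pyrimidine that carries two groups. An azide chain stands on C6, which sits between two ring nitrogens, one of them N5. The chain runs from N9 through N8 to the terminal nitrogen N3. A methoxymethyl group stands on the ring carbon across from C6. The step as drawn is `COCc1cn[c:6]([N:9]=[N+:8]=[N-:3])[n:5]c1>>COCc1cn[c:6]2[n:9][n:8][n:3][n:5]2c1`. The new bond is N5-N3. The product has a five-membered ring fused to the six-membered ring, and the methoxymethyl group is drawn unchanged. The step drawn here, read from left to right, is an azide-tetrazole ring closure.

From the structures alone, one would expect the azide to bend at N8 so that N3 can reach N5. The forecaster thought the chain already well placed, and it reasoned that a rotation of the azide should bring N3 next to N5. It expected N5 to take up positive character in the transition state, at a cost to the six-membered ring. The forecaster argued that the electron-poor ring should resist this buildup a little. It judged that the methoxymethyl group should have only a slight inductive effect. For the energy of the whole step, the forecaster expected a downhill closure. It reasoned that the new sigma bond and the new ring should pay for what the azide and the pyrimidine give up.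

How high is the climb, then? The setting, unless another is named: electronic energy, ωB97M-V/def2-TZVP//B3LYP-D3(BJ)/def2-SVP, the gas phase, with a barrier measured from the reactant at its lowest located minimum. The closure faces a barrier that comes to 24.0 kcal/mol above the reactant at its lowest located minimum, in electronic energy at ωB97M-V/def2-TZVP//B3LYP-D3(BJ)/def2-SVP in the gas phase. On this climb, the blind forecast of 23.0 kcal/mol for the barrier in electronic energy above the reactant at its lowest located minimum at ωB97M-V/def2-TZVP//B3LYP-D3(BJ)/def2-SVP in the gas phase proved 1.0 kcal/mol too low, which counts as a hit.

How far does the number depend on the method? One set of structures, the saddle point and the minima on both sides as optimised at B3LYP-D3(BJ)/def2-SVP, gives a barrier in electronic energy above the reactant at its lowest located minimum in the gas phase of 24.6 kcal/mol at B3LYP-D3(BJ)/def2-SVP, 22.4 kcal/mol at B3LYP/6-31G(d), 26.0 kcal/mol at ωB97X-D/def2-SVP and 24.0 kcal/mol at ωB97M-V/def2-TZVP. Read as a shift, going from B3LYP-D3(BJ)/def2-SVP to B3LYP/6-31G(d)//B3LYP-D3(BJ)/def2-SVP, in electronic energy in the gas phase, lowers the barrier, counted from the reactant at its lowest located minimum, by 2.2 kcal/mol. Likewise, going from B3LYP-D3(BJ)/def2-SVP to ωB97X-D/def2-SVP//B3LYP-D3(BJ)/def2-SVP, in electronic energy in the gas phase, raises the barrier, counted from the reactant at its lowest located minimum, by 1.4 kcal/mol.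

Continuum solvent comes last. Going from the gas phase to a conductor-like polarizable continuum model of acetonitrile at B3LYP-D3(BJ)/def2-SVP, in electronic energy, lowers the barrier, counted from the reactant at its lowest located minimum, by 2.1 kcal/mol. On the same footing, going from the gas phase to the SMD (solvation model based on density) continuum model of acetonitrile at B3LYP-D3(BJ)/def2-SVP, in electronic energy, lowers the barrier, counted from the reactant at its lowest located minimum, by 3.1 kcal/mol. For the remaining medium, going from the gas phase to the SMD (solvation model based on density) continuum model of toluene at B3LYP-D3(BJ)/def2-SVP, in electronic energy, lowers the barrier, counted from the reactant at its lowest located minimum, by 1.7 kcal/mol.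

The path ends at the fused product. The closure has a 0.5 kcal/mol reaction energy between the minima at the two ends of the path, in electronic energy at ωB97M-V/def2-TZVP//B3LYP-D3(BJ)/def2-SVP in the gas phase. It also has a 0.5 kcal/mol reaction energy between the reactant and the product, each at its lowest located minimum, in electronic energy at ωB97M-V/def2-TZVP//B3LYP-D3(BJ)/def2-SVP in the gas phase. The calculation also gives a 5.6 kcal/mol reaction energy between the minima at the two ends of the path, in electronic energy at B3LYP-D3(BJ)/def2-SVP in the gas phase. The blind forecast of -4.0 kcal/mol for the reaction energy in electronic energy between the reactant and the product, each at its lowest located minimum at ωB97M-V/def2-TZVP//B3LYP-D3(BJ)/def2-SVP in the gas phase proved 4.5 kcal/mol too low.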